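Which bonds have to be made and broken in `O=[S@@:7]1[CH2:1][C:5](c2cccc(F)c2)=[CH:8][CH2:4][O:3]1>>O=[S:7]=[O:3].Fc1cccc([C:5](=[CH2:1])[CH:8]=[CH2:4])c1`? C1-S7 and C4-O3 break. The atoms that each of them joins end up in separate molecules, and every new double bond lies between atoms that were already bonded.

The step drawn here, read from left to right, is a retro-hetero-Diels-Alder loss of sulfur dioxide from a sultine to a diene.

What is the molecule on the left? It is a six-membered ring of one sulfur, one oxygen and four carbons, closed by the bond between S7 and O3. S7 carries a second oxygen outside the ring and is drawn with a defined configuration. C1 and C4 are methylene carbons: C1 is bonded to S7 and C4 to O3. C8 carries one hydrogen.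

What sits at C5? It carries no hydrogen, and its substituent is a phenyl ring with a fluorine meta to the bond to C5.

What does the sulfur end become? S7 leaves as sulfur dioxide, `O=[S:7]=[O:3]`, with O3 and the outer oxygen as its two oxygens. O3-S7 rises to a double bond.

What do the four ring carbons become? They remain a chain, the diene `[CH2:4]=[CH:8][C:5](=[CH2:1])c1cccc(F)c1`, with C1 and C4 as its ends. C1-C5 and C8-C4 each rise to a double bond, and C5-C8 drops to a single bond.

A reaction energy is the difference between the separate, relaxed molecules of the two sides; all energies are electronic energies in the gas phase; both levels are run on one set of geometries, from B3LYP-D3(BJ)/def2-SVP.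

At B3LYP/def2-SVP this step's reaction energy is 10.5 kcal/mol; at B3LYP-D3(BJ)/def2-SVP it is 16.5 kcal/mol, a shift of +6.0 kcal/mol.

Within the class, over 326 counted steps, the median shift is +7.7 kcal/mol and eight of ten fall between +6.0 kcal/mol and +8.9 kcal/mol; among those counted, this step lies at the lower end of that span.

Given a further step of the class, the estimate of the reaction energy at B3LYP-D3(BJ)/def2-SVP is the value at B3LYP/def2-SVP plus 7.7 kcal/mol, usually to within 1.7 kcal/mol, that span's farthest reach from its median; it is the shift's spread that the margin measures: how near either level comes to the true value is another matter.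

Worked on this step, 10.5 kcal/mol plus 7.7 kcal/mol makes 18.2 kcal/mol; at B3LYP-D3(BJ)/def2-SVP the calculation gives 16.5 kcal/mol, a gap of 1.7 kcal/mol, inside the margin.

How often such an estimate holds was counted on some computed cases of the class; for further cases it may hold less often.

Oxidised sulfur needs a larger basis than def2-SVP. B3LYP-D3(BJ)/def2-SVP puts this step's reaction energy too high: on the same geometries ωB97M-V/def2-TZVP gives +9.9 kcal/mol.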